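Which bonds have to be made and broken in `Cc1ccc([CH2:1][CH2:9][Se@@:8](C)=[O:2])cc1>>Cc1ccc([CH:1]=[CH2:9])cc1.C[Se:8][OH:2]`?

As drawn, from left to right, this step is a selenoxide syn elimination.

H1-O2 forms. H1-C1 breaks and C9-Se8 breaks. C1-C9 rises to a double bond and Se8-O2 drops to a single bond.

What does the reactant carry at these atoms? It is one molecule with no formal charge and no partner. A benzene ring bears a methyl group and, para to it, a chain of two carbons. The carbon on the ring is C1, a methylene carbon that bears H1 and one further hydrogen. The outer carbon of the chain is C9, also a methylene carbon, with two hydrogens and a bond to the selenium atom Se8. Se8 bears C9, a methyl group and O2, which is drawn with a double bond to it, and the drawing gives Se8 a defined configuration.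

How are the atoms that exchange partners linked? Between H1 and O2 the chain of bonds runs through C1, C9 and Se8. All of the reacting atoms belong to the one molecule, and the hydrogen passes from carbon to oxygen within it. Neither methyl group has a bond that changes as drawn.

What stands on the right of the arrow? Two molecules. One is a styrene with its new C1-C9 double bond, where C1 bears the ring and one hydrogen and C9 bears two hydrogens. The other holds the new H1-O2 bond: Se8 now bears the methyl group and a hydroxyl group.

Counted from the reactant at its lowest located minimum: electronic energies, gas phase, geometries from B3LYP-D3(BJ)/def2-SVP throughout. This step's barrier reads 19.6 kcal/mol at B3LYP-D3(BJ)/def2-SVP and 25.8 kcal/mol at ωB97M-V/def2-TZVP, a move by +6.2 kcal/mol. The class's own record, 57 steps computed alike: a median move of +7.7 kcal/mol, eight of ten from +6.2 kcal/mol to +8.8 kcal/mol: this step lies at the lower edge of that span. A next step of this class computed alike: its barrier at B3LYP-D3(BJ)/def2-SVP plus the class's median, give or take 1.5 kcal/mol, is what to expect at ωB97M-V/def2-TZVP: it held in eight of ten or more of these steps. For this step the sum is 27.3 kcal/mol and the barrier at ωB97M-V/def2-TZVP 25.8 kcal/mol: 1.5 kcal/mol apart, within the allowance; with nothing added the two barriers lie 6.2 kcal/mol apart; this step is one of the 57 steps counted.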